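`C1C[C:5](=[O+:7][O-:9])C1.c1coc(C[NH2:4])c1`

Two bonds have to be made, C5-N4 and O9-H4, and one has to be broken, N4-H4. The drawing, taken at face value: `C1C[C:5](=[O+:7][O-:9])C1.c1coc(C[NH2:4])c1>>c1coc(C[NH:4][C:5]2([O:7][OH:9])CCC2)c1`

The step drawn here, read from left to right, is an addition of an N-H bond across a carbonyl oxide.

The carbonyl oxide `[O-:9][O+:7]=[C:5]1CCC1` is built on a four-membered carbon ring. Its ring carbon C5 is doubly bonded to O7; O7 carries the positive formal charge and O9, joined to O7, the negative one. The amine `[NH2:4]Cc1ccco1` has a five-membered ring with one oxygen, and a methylene group links that ring to N4, which holds two hydrogens, H4 among them. In the product `[OH:9][O:7][C:5]1([NH:4]Cc2ccco2)CCC1`, C5 carries N4 and O7, O7 is joined to O9, and O9 carries the former H4. C5-O7 drops to a single bond. H4 starts on N4 and ends on O9; N4 ends on C5. Nothing is lost on the way: the product holds every atom of both reactants.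

The drawing says which atoms end up where. Energies and sequence have to come from the calculation, and its terms need stating. Energies are given in electronic energy at B3LYP-D3(BJ)/def2-SVP in the gas phase and a barrier is counted from the complex of the two partners, unless something else is named. Further, by bond order is meant the Wiberg bond order in the IAO basis, by charge the IAO charge.

Where on the path does the transition state lie? 21% of the stretch of the path in which the bonds change lies before the transition state. How high is that climb? The calculation gives a 1.3 kcal/mol barrier at B3LYP-D3(BJ)/def2-SVP in the gas phase, in electronic energy, above the complex of the two partners. Beside it stands a 2.0 kcal/mol barrier at ωB97M-V/def2-TZVP//B3LYP-D3(BJ)/def2-SVP in the gas phase, in electronic energy, above the complex of the two partners.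

How far have the bonds come there, on average? Judged by how far the bond changes have come at the transition state, 12% on average (under 40% early, over 60% late), the transition state is early; the per cent of the stretch says where it lies on the way, which is another measure. Which has come further at the transition state, C5-N4 or N4-H4? At the transition state, C5-N4 is further along than N4-H4. And N4-H4 against O9-H4? At the transition state, N4-H4 and O9-H4 are about equally far along.

Along the path the bonds change in one stage. Do O9-H4 and N4-H4 move as a pair, or one after the other? Along the path O9-H4 and N4-H4 change together. Where does each of the three bonds reach the middle of its change? C5-N4 has made half of its change by 49% of the stretch of the path in which the bonds change; O9-H4 has made half of its change by 69% of that stretch; N4-H4 has made half of its change by 70% of that stretch.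

What do C5-N4, O9-H4 and N4-H4 measure at the next point worth checking? 25% into the stretch of the path in which the bonds change, the electronic energy at B3LYP-D3(BJ)/def2-SVP in the gas phase stands at 1.2 kcal/mol above the complex of the two partners; C5-N4 is 2.16 Å long (bond order 0.28), O9-H4 is 1.86 Å long (0.11), N4-H4 is 1.05 Å long (0.80).

Is H4 still nearer to N4 than to O9 at a point further on? 74% into that stretch the energy stands at -16.3 kcal/mol; C5-N4 is 1.68 Å long (bond order 0.81), O9-H4 is 1.18 Å long (0.56), N4-H4 is 1.41 Å long (0.34).

At 74% of that stretch the path is not yet at its end: the energy there lies 21.3 kcal/mol above the minimum at the product end of the path. The drawn step carries a reaction energy of -37.6 kcal/mol at B3LYP-D3(BJ)/def2-SVP in the gas phase, in electronic energy, between the minima at the two ends of the path.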